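Swap the one group on an alkyne carbon, and which other quantity goes along with the barrier? Take the methyl member as drawn: `C[N-:6][N+:2]#[C:9]c1ccccc1.C[C:4]#[CH:8]>>C[n:6]1[n:2][c:9](-c2ccccc2)[cH:8][c:4]1C`. The partner `C[N-:6][N+:2]#[C:9]c1ccccc1` has a methyl on the negative N6, a positive N2 next to it, and a phenyl on C9. The alkyne brings C4 and the terminal C8, which carries a hydrogen. Two bonds form, C9-C8 and N6-C4, and the product `Cc1cc(-c2ccccc2)nn1C` is a ring of five atoms.

All five members share that first partner and that hydrogen on C8. What differs is the group on C4, an atom that takes up a new bond itself. In the product the group stands on the ring carbon next to N6. Two of the alkynes hold it through carbon: the methyl member `[CH:8]#[C:4]C` and the hydroxymethyl member `[CH:8]#[C:4]CO`. The chloro member `[CH:8]#[C:4]Cl` has chlorine directly on C4. The methoxy member `C#COC` puts oxygen there and the methylthio member `C#CSC` puts sulfur there, each with a methyl behind it.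

How high is the climb in each case? What follows is electronic energy at ωB97M-V/def2-TZVP on geometries from B3LYP-D3(BJ)/def2-SVP in the gas phase, with each barrier counted from the complex of the two partners, wherever nothing else is named. The calculation lines the five up in rising order of the barrier in electronic energy above the complex of the two partners at ωB97M-V/def2-TZVP//B3LYP-D3(BJ)/def2-SVP in the gas phase: the methylthio member, 9.5 kcal/mol; the chloro member, 10.9 kcal/mol; the hydroxymethyl member, 13.5 kcal/mol, and the methoxy member, 13.5 kcal/mol, and the methyl member, 13.5 kcal/mol, about the same.

One candidate is the reaction energy. Side by side, the members stand in rising order of the reaction energy in electronic energy between the minima at the two ends of the path at ωB97M-V/def2-TZVP//B3LYP-D3(BJ)/def2-SVP in the gas phase: the methoxy member, -117.5 kcal/mol; the chloro member, -116.4 kcal/mol; the methylthio member, -110.6 kcal/mol; the methyl member, -108.9 kcal/mol; the hydroxymethyl member, -106.4 kcal/mol. Does the reaction energy go along with the barrier?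

Among the five members, in four of the seven pairs that differ in both, the lower barrier in electronic energy above the complex of the two partners at ωB97M-V/def2-TZVP//B3LYP-D3(BJ)/def2-SVP in the gas phase goes with the lower reaction energy between the minima at the two ends of the path, in the other three with the higher: the two do not go one way together.

Next comes the transition state itself. Bond orders are Wiberg bond orders in the IAO basis and charges are IAO charges, at B3LYP-D3(BJ)/def2-SVP. How far have the new bonds come there? Across the series, the transition state is early in all five members. The chloro member gets a closer look: its optimised structure has 2.40 Å for C9-C8 and 2.44 Å for N6-C4 at the transition state of the chloro member, and C9-C8 and N6-C4 are about equally far along at the transition state of the chloro member. Now the bond to the nitrogen in all five: in rising order of the length of N6-C4 at the transition state: the chloro member, 2.44 Å; the methyl member, 2.51 Å, and the methoxy member, 2.53 Å, about the same; the methylthio member, 2.57 Å, and the hydroxymethyl member, 2.58 Å, about the same.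

That leaves the charges on the two alkyne carbons, beginning at the end with the hydrogen: in rising order of the charge on C8 at the transition state: the methoxy member, -0.34 e; the methylthio member, -0.27 e, and the chloro member, -0.26 e, and the methyl member, -0.26 e, and the hydroxymethyl member, -0.25 e, about the same. The atom with the varied group comes next. For the first three members, the calculation finds a charge of -0.01 e on C4 at the transition state of the methyl member, a charge of -0.11 e on C4 at the transition state of the chloro member and a charge of -0.03 e on C4 at the transition state of the hydroxymethyl member. The oxygen and sulfur partners show a charge of 0.16 e on C4 at the transition state of the methoxy member and a charge of -0.21 e on C4 at the transition state of the methylthio member. Does the charge on C4 go along with the barrier?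

Among the five members, in every pair that differs in both, the lower barrier in electronic energy above the complex of the two partners at ωB97M-V/def2-TZVP//B3LYP-D3(BJ)/def2-SVP in the gas phase goes with the more negative charge on C4 at the transition state.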